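Start at the reactant end of the path, with the two molecules as drawn, and keep your eye on the labels. Here is the whole step: `CC[N:1]=[N+:9]=[N-:7].COC(=O)CC[C:3]#[CH:8]>>CC[n:1]1[n:9][n:7][cH:8][c:3]1CCC(=O)OC`. As drawn, from left to right, this step is a 1,3-dipolar cycloaddition of an azide to an alkyne.

Take the left-hand molecule, `CC[N:1]=[N+:9]=[N-:7]`. What do you see? A chain of three nitrogens. N1 carries the ethyl group, N9 in the middle bears the formal positive charge, and N7 at the end of the chain bears the formal negative charge. N1-N9 and N9-N7 are both drawn as double bonds. Now the other molecule, `[CH:8]#[C:3]CCC(=O)OC`. C3-C8 is drawn as a triple bond. C8 carries the hydrogen, and C3 carries a chain of two methylene groups that ends in the methyl ester group.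

What has to happen to reach the right-hand side? Read it off the drawing. That side shows a ring of five atoms, three nitrogens and two carbons, with the ethyl group on N1 and the chain on C3, side by side in the ring. N1 has to join C3, and N7 has to join C8. So N1-C3 and N7-C8 are the two new bonds, and those are the two you will follow.

You need two conventions to read what comes. What follows is electronic energy at B3LYP-D3(BJ)/def2-SVP in the gas phase, with each barrier counted from the complex of the two partners, wherever nothing else is named. The bond orders are of Wiberg's kind, in the IAO basis.

Now look at the pairs N1 and C3, N7 and C8. How far apart do they stand, and where is the energy at that spot? 1% of the way along the stretch of the path in which the bonds change, the electronic energy at B3LYP-D3(BJ)/def2-SVP in the gas phase lies 12.6 kcal/mol above the complex of the two partners; N1-C3 measures 2.48 Å (bond order 0.07), N7-C8 measures 2.50 Å (0.07).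

Where is the top of the climb? The transition state is reached at 30% of the stretch of the path in which the bonds change. And how high is it? In the calculation the climb comes out as a 19.9 kcal/mol barrier in electronic energy above the complex of the two partners at B3LYP-D3(BJ)/def2-SVP in the gas phase. Beside it, the calculation has a 24.1 kcal/mol barrier in electronic energy above the complex of the two partners at ωB97M-V/def2-TZVP//B3LYP-D3(BJ)/def2-SVP in the gas phase. How far have the bonds come at that top? Judged by how far the bond changes have come at the transition state, 22% on average (under 40% early, over 60% late), the transition state is early; the per cent of the stretch says where it lies on the way, which is another measure. The path has a single stage.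

Now stay with N1-C3 and N7-C8, the two new bonds of the ring. 98% of the way along the stretch of the path in which the bonds change, the electronic energy at B3LYP-D3(BJ)/def2-SVP in the gas phase lies 55.4 kcal/mol below the complex of the two partners; N1-C3 measures 1.46 Å (bond order 1.17), N7-C8 measures 1.39 Å (1.30). The point at 98% of that stretch is not the path's end: its energy stands 13.9 kcal/mol above the minimum at the product end of the path. The calculation gives a reaction energy of -69.3 kcal/mol in electronic energy between the minima at the two ends of the path at B3LYP-D3(BJ)/def2-SVP in the gas phase.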